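`CC[C:9]1=[C:5](OC)[C@H:6]2CC[C@@H:1]1[C:2]2=[O:8]>>CC[C:9]1=[CH:1]CC[CH:6]=[C:5]1OC.[C-:2]#[O+:8]`

`COC[C:9]1=[C:5](OC)[C@@H:6]2CC[C@H:1]1[C:2]2=[O:8]>>COC[C:9]1=[CH:1]CC[CH:6]=[C:5]1OC.[C-:2]#[O+:8]`

The two reactions shown share their class: either one, taken from left to right as drawn, is a cheletropic loss of carbon monoxide from a cyclic ketone to a diene.

The ethyl member has an ethyl group on C9, and the methoxymethyl member has a methoxymethyl group there. On the left-hand side of each reaction stands one molecule, a bridged ketone: a six-membered carbon ring with a double bond between C9 and C5, a methoxy group on C5, and the carbonyl carbon C2 bridging C1 and C6. The right-hand side holds two molecules: carbon monoxide, made up of C2 and O8, and a six-membered carbon ring with two double bonds. C6-C2 and C1-C2 break, so C2 is no longer attached to the ring. C6-C5 and C9-C1 rise to double bonds, and C5-C9 drops to a single bond. C2-O8 is a double bond on the left-hand side and a triple bond on the right-hand side, where C2 carries a formal negative charge and O8 a formal positive one. On both sides the changed group sits on C9, itself an atom whose bonds change; it stands next to C1 and C5, with C6 and C2 further off.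

A reaction energy is, for both members, the difference between the separate, relaxed molecules of the two sides, left-hand side subtracted from right-hand side; the structures of reactants and products were optimised once, in the gas phase, and both media use them; only the medium changes; the reaction energies stay electronic and at B3LYP-D3(BJ)/def2-SVP; a difference of 1.0 kcal/mol or less is too close to call; above that, the lower reaction energy is the more negative or less positive one.

Taken in the gas phase, the reaction energy is 7.8 kcal/mol in the ethyl member's case and 9.4 kcal/mol in the methoxymethyl member's; the ethyl member's reaction energy is the lower of the two, by 1.6 kcal/mol.

In a conductor-like polarizable continuum model of acetonitrile the ethyl member shows a reaction energy of 10.4 kcal/mol, the methoxymethyl member one of 11.4 kcal/mol: too close to call, the difference being 1.0 kcal/mol.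

On paper, the methoxymethyl member's reaction forwards and the ethyl member's backwards add up to an exchange, whose energy is the methoxymethyl member's reaction energy less the ethyl member's.

On going from the gas phase to the conductor-like model of acetonitrile the reaction energy of the ethyl member shifts by +2.6 kcal/mol, the one of the methoxymethyl member by +2.0 kcal/mol; that takes the difference from +1.6 kcal/mol to +1.0 kcal/mol: a change of 0.6 kcal/mol.

For this class the count runs over 320 pairs, which draw on 264 reactions: this change of medium shifts a reaction energy by 2.3 kcal/mol and the difference within a pair by 0.4 kcal/mol, median sizes; in eight pairs out of ten the difference changes by at most 0.9 kcal/mol; ranking is possible in the gas phase for 192 pairs: in the conductor-like model of acetonitrile the ranking comes out the same in 175, opposite in none, too close to call in 17; that count includes this pair.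

On a further pair from this class, no correction is applied: the difference in the gas phase is taken over in the conductor-like model of acetonitrile, and eight times out of ten that misses by 0.9 kcal/mol or less; the lower member stays the lower in 175 of 192 pairs that can be ranked; for a single reaction energy the median shift is 2.3 kcal/mol, two times the difference's 0.4 kcal/mol or more; the 0.9 kcal/mol reflects how the differences scatter, not how accurate the continuum model is.

In this pair the difference changes by 0.6 kcal/mol, within the rule's 0.9 kcal/mol; the ranking that can be given in the gas phase, with the ethyl member lower, is too close to call in the conductor-like model of acetonitrile.

How often such an estimate holds was counted on some computed cases of the class; for further cases it may hold less often.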